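Read off the drawing `N[C:7](=O)[O:5]/[CH:8]=[CH:1]/O>>N[C:7](=O)[C@H:1](O)[CH:8]=[O:5]`, the reactant is a carbamate of an enediol: a carbon-carbon double bond joins C8 and C1, each of these two carbons bears one hydrogen and one oxygen, and the two oxygens, O5 on C8 and a hydroxyl oxygen on C1, are drawn trans across that double bond. A carbon-carbon bond forms, a carbon-oxygen bond breaks, a carbon-oxygen single bond becomes a double bond and a carbon-carbon double bond becomes a single bond: this pattern the step shares with the other members of its class, steps that start from one molecule, all from a public data set, all recomputed at one level. The sorting looks at the changing bonds and at which of them share an atom, at nothing beyond in the molecule; the members hold up to 10 non-hydrogen atoms. O5 is the link between the alkene and the carbamoyl group, whose carbon C7 also bears an amino group and a doubly bonded oxygen, which gives C7 bonds to three heteroatoms in the reactant. C7 and C1 share no bond as drawn, and three bonds separate them along the chain through O5 and C8. Neither molecule as drawn holds a ring. In this step the new bond C7-C1 forms and C7-O5 breaks. C8-O5 rises to a double bond, and C8-C1 drops to a single bond. At the saddle point the reacting atoms C7, O5, C8 and C1 form a ring of four atoms. The product is an open chain with a primary amide at C7 and an aldehyde group at C8, and C1 is a stereocentre bearing the hydroxyl group, one hydrogen, C7 and C8. One level throughout, B3LYP-D3(BJ)/def2-SVP, geometries and harmonic frequencies included; 298.15 K, an ideal gas at 1 atm; in this class one molecule passes through the saddle point; each barrier is taken from the minimum at the reactant end of the path. From electronic to Gibbs free energy a barrier adds three changes: zero-point energy, thermal enthalpy, and entropy times minus the temperature. A correction of -1.4 kcal/mol leads from this step's barrier of 61.0 kcal/mol in electronic energy to 59.6 kcal/mol in free energy. In the 79 steps counted for this class the median correction is -1.8 kcal/mol, four in five from -3.5 kcal/mol to -0.3 kcal/mol; this step's correction lies inside that range. A margin of 1.7 kcal/mol around the electronic barrier less 1.8 kcal/mol took in at least four in five of these steps: keep it for a further step. Here: 61.0 kcal/mol less 1.8 kcal/mol leaves 59.2 kcal/mol, against 59.6 kcal/mol computed: 0.4 kcal/mol apart, inside the margin.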